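`C[C:5]12N([C:4]1=[CH2:1])[CH:7]2[OH:6]`

Bonds to make and break. C1-H6 forms. O6-H6 breaks. C5-C7 breaks. Around them, C7-O6 rises to a double bond, C5-C4 rises to a double bond, and C1-C4 drops to a single bond.

I start from `C[C:5]12N([C:4]1=[CH2:1])[CH:7]2[OH:6]`. C5 carries a methyl group and is joined to the nitrogen, to C4 and to C7. C4 bears the methylene end C1. C7 bears the hydroxyl group, O6 with H6. I go round the atoms that take part: H6, O6, C7, C5, C4, C1. At the saddle point the reacting atoms form a ring of six atoms. I commit to that route. H6 passes from O6 to C1, C7 becomes a formyl carbon that stays on the nitrogen, and C1 becomes a methyl group. What is left is `C[C:5]1=[C:4]([CH3:1])N1[CH:7]=[O:6]`, one three-membered ring with a carbon-carbon double bond in it and a methyl group on each of its carbons.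

Now I need an energy, and I fix the convention once: the level is B3LYP-D3(BJ)/def2-SVP in the gas phase and the energies are given in electronic energy, unless something else is named; a barrier is counted from the minimum at the reactant end of the path. The saddle point and the minima on both sides were optimised there, and the other levels are single points on those structures.

How far does the barrier differ from level to level? Which way does each change go?

I take the dispersion term away to begin with: in electronic energy in the gas phase, the change from B3LYP-D3(BJ)/def2-SVP to B3LYP/def2-SVP//B3LYP-D3(BJ)/def2-SVP moves the barrier, counted from the minimum at the reactant end of the path, by 0.7 kcal/mol, which counts as about the same. Next level: in electronic energy in the gas phase, the change from B3LYP-D3(BJ)/def2-SVP to M06-2X/def2-TZVP//B3LYP-D3(BJ)/def2-SVP raises the barrier, counted from the minimum at the reactant end of the path, by 6.7 kcal/mol. And the third: in electronic energy in the gas phase, the change from B3LYP-D3(BJ)/def2-SVP to ωB97M-V/def2-TZVP//B3LYP-D3(BJ)/def2-SVP raises the barrier, counted from the minimum at the reactant end of the path, by 5.0 kcal/mol.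

Now the barriers themselves, in the same order. For this hydrogen transfer with ring opening, keeping the structures of the saddle point and of the minima on both sides as B3LYP-D3(BJ)/def2-SVP gave them, the barrier in electronic energy above the minimum at the reactant end of the path in the gas phase is 43.3 kcal/mol at B3LYP-D3(BJ)/def2-SVP, 43.9 kcal/mol at B3LYP/def2-SVP, 50.0 kcal/mol at M06-2X/def2-TZVP and 48.2 kcal/mol at ωB97M-V/def2-TZVP.

What about the two ends of the path? At the geometry's own level I find a -4.0 kcal/mol reaction energy in electronic energy between the minima at the two ends of the path at B3LYP-D3(BJ)/def2-SVP in the gas phase. Then comes a -4.3 kcal/mol reaction energy in electronic energy between the minima at the two ends of the path at B3LYP/def2-SVP//B3LYP-D3(BJ)/def2-SVP in the gas phase. The next single points yield a 1.5 kcal/mol reaction energy in electronic energy between the minima at the two ends of the path at M06-2X/def2-TZVP//B3LYP-D3(BJ)/def2-SVP in the gas phase. I close with a -0.1 kcal/mol reaction energy in electronic energy between the minima at the two ends of the path at ωB97M-V/def2-TZVP//B3LYP-D3(BJ)/def2-SVP in the gas phase.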